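The reaction `C[C:2]#[N+:9][C-:6](c1cccnc1)[CH:5]=[CH2:4]>>C[C:2]1=[N:9][C:6](c2cccnc2)=[CH:5][CH2:4]1` needs one new bond, C2-C4, and the drawing marks none as broken. Bonds already present shift as well. C2-N9 is triple on the left and double on the right. C5-C4 drops to a single bond, and C6-C5 rises to a double bond. C6, which carries the pyridine ring, bears the formal negative charge on the left and N9 bears the formal positive charge, while the product has no formal charges. The product contains a five-membered ring with one nitrogen atom.

The step drawn here, read from left to right, is a 1,5-electrocyclisation of a C-vinyl nitrile ylide.

How high is the saddle point on the way to this ring? What does that height become when the kind of energy, the level of theory or the medium is changed? What follows is electronic energy at ωB97M-V/def2-TZVP on geometries from B3LYP-D3(BJ)/def2-SVP in the gas phase wherever nothing else is named, with each barrier counted from the reactant at its lowest located minimum. On that footing the step faces a 9.0 kcal/mol barrier in electronic energy above the reactant at its lowest located minimum at ωB97M-V/def2-TZVP//B3LYP-D3(BJ)/def2-SVP in the gas phase.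

The kind of energy is the first setting to vary, with the structures left as they are. Zero-point energy enters next, and the step then shows an 8.5 kcal/mol barrier in electronic energy with zero-point energy above the reactant at its lowest located minimum at ωB97M-V/def2-TZVP//B3LYP-D3(BJ)/def2-SVP in the gas phase. Passing to enthalpy gives a 7.8 kcal/mol barrier in enthalpy above the reactant at its lowest located minimum at ωB97M-V/def2-TZVP//B3LYP-D3(BJ)/def2-SVP in the gas phase. Passing to free energy brings a 9.7 kcal/mol barrier in free energy (harmonic, 1 atm) above the reactant at its lowest located minimum at ωB97M-V/def2-TZVP//B3LYP-D3(BJ)/def2-SVP in the gas phase. A different treatment of the low modes yields a 9.3 kcal/mol barrier in free energy (low modes after Grimme, 1 atm) above the reactant at its lowest located minimum at ωB97M-V/def2-TZVP//B3LYP-D3(BJ)/def2-SVP in the gas phase. The standard state of a free energy for a dissolved species is the reference concentration at which that species is counted. Changing the standard state gives a 9.3 kcal/mol barrier in free energy (low modes after Grimme, 1 M) above the reactant at its lowest located minimum at ωB97M-V/def2-TZVP//B3LYP-D3(BJ)/def2-SVP in the gas phase.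

Next comes the level of theory. Keeping the structures of the saddle point and of the minima on both sides as B3LYP-D3(BJ)/def2-SVP gave them, the barrier in electronic energy above the reactant at its lowest located minimum in the gas phase is 11.5 kcal/mol at B3LYP-D3(BJ)/def2-SVP, 10.9 kcal/mol at B3LYP-D3(BJ)/def2-TZVP, 11.1 kcal/mol at M06-2X/6-31G(d), 10.8 kcal/mol at ωB97X-D/def2-TZVP and 9.0 kcal/mol at ωB97M-V/def2-TZVP. Each of these can be set against the level that supplied the geometries. In one comparison, going from B3LYP-D3(BJ)/def2-SVP to B3LYP-D3(BJ)/def2-TZVP//B3LYP-D3(BJ)/def2-SVP, in electronic energy in the gas phase, moves the barrier, counted from the reactant at its lowest located minimum, by 0.6 kcal/mol, which counts as about the same. In another, going from B3LYP-D3(BJ)/def2-SVP to M06-2X/6-31G(d)//B3LYP-D3(BJ)/def2-SVP, in electronic energy in the gas phase, moves the barrier, counted from the reactant at its lowest located minimum, by 0.4 kcal/mol, which counts as about the same. In the third, going from B3LYP-D3(BJ)/def2-SVP to ωB97X-D/def2-TZVP//B3LYP-D3(BJ)/def2-SVP, in electronic energy in the gas phase, moves the barrier, counted from the reactant at its lowest located minimum, by 0.7 kcal/mol, which counts as about the same.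

The medium is the last setting to vary. For one solvent, going from the gas phase to the SMD (solvation model based on density) continuum model of acetonitrile at B3LYP-D3(BJ)/def2-SVP, in electronic energy, moves the barrier, counted from the reactant at its lowest located minimum, by 0.5 kcal/mol, which counts as about the same. For the other, going from the gas phase to the SMD (solvation model based on density) continuum model of toluene at B3LYP-D3(BJ)/def2-SVP, in electronic energy, moves the barrier, counted from the reactant at its lowest located minimum, by 0.1 kcal/mol, which counts as about the same.

Where does the step lead? The step has a reaction energy in electronic energy between the minima at the two ends of the path at B3LYP-D3(BJ)/def2-SVP in the gas phase that comes to -42.7 kcal/mol. It shows a reaction energy in electronic energy between the minima at the two ends of the path at ωB97M-V/def2-TZVP//B3LYP-D3(BJ)/def2-SVP in the gas phase that comes to -52.4 kcal/mol.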